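Student: How close can one come to the boat transition state of this rearrangement from the drawing alone?

Let us start with what the forecaster had before it, and what it lacked. It had the reactant `C[Si](C)(C)O[C:3](=[CH2:4])[O:1][CH2:5]/[CH:6]=[CH:9]/F` and the product `C[Si](C)(C)O[C:3]([CH2:4][C@H:9](F)[CH:6]=[CH2:5])=[O:1]`, the list of bonds that change, the shape of the reacting ring and the method to be used. It had no energy, no distance and no bond order from the calculation.

The drawing itself says a good deal. In the reactant O1 links C3 to the methylene carbon C5, C3 carries the trimethylsilyloxy group and the terminal methylene C4, and C9 carries the fluorine. On the way to the product C4-C9 forms and O1-C5 breaks. C3-O1 rises to a double bond, and C5-C6 rises to a double bond as well. C4-C3 drops to a single bond, and C6-C9 drops to a single bond too. The six atoms O1, C3, C4, C9, C6 and C5 make up the ring at the transition state, and this ring is a boat.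

From there the forecaster reasoned as follows. It thought that the silyloxy group on C3 should weaken the oxygen-carbon bond that is to break, so that O1-C5 would be clearly stretched at the saddle point while C4-C9 would still be long. The forecaster argued that the fluorine should make C9 a somewhat poorer partner for C4, so that the forming bond would be a little longer than in a case without fluorine and the barrier would go up somewhat. The forecaster judged that the boat should cost more than a chair would, and it reasoned that its estimate of the barrier should therefore lie above its own figure for a chair. With one bond stretched and the other still long, the forecaster concluded that the transition state would be balanced between the two sides.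

Now to the optimised saddle point, beginning with its geometry. The new carbon-carbon contact appears with a C4-C9 distance of 2.50 Å at the transition state, against a C4-C9 distance of 1.53 Å at the product end of the path. The blind forecast of 2.35 Å for C4-C9 at the transition state was 0.15 Å too short, which counts as a hit. The ether bond starts from an O1-C5 distance of 1.43 Å at the reactant end of the path and has an O1-C5 distance of 1.90 Å at the transition state. On that distance, the forecast of 2.05 Å for O1-C5 was 0.15 Å too long, which counts as a hit.

Next comes the height of the saddle point, and for that a convention is needed: unless something else is named, an energy here is an electronic energy at ωB97M-V/def2-TZVP on geometries from B3LYP-D3(BJ)/def2-SVP in the gas phase, and a barrier is counted from the reactant at its lowest located minimum. How much depends on the functional can be seen at once, for on the geometries optimised at B3LYP-D3(BJ)/def2-SVP, the saddle point's and those of the minima on both sides, the barrier in electronic energy above the reactant at its lowest located minimum in the gas phase comes to 21.8 kcal/mol at B3LYP-D3(BJ)/def2-SVP, 27.6 kcal/mol at M06-2X/6-31G(d), 28.2 kcal/mol at M06-2X/def2-TZVP, 28.3 kcal/mol at ωB97X-D/def2-SVP and 26.8 kcal/mol at ωB97M-V/def2-TZVP. As for the barrier, the blind forecast of 28.0 kcal/mol for the barrier in electronic energy above the reactant at its lowest located minimum at ωB97M-V/def2-TZVP//B3LYP-D3(BJ)/def2-SVP in the gas phase was 1.2 kcal/mol too high, which counts as a hit. The product side lies at a -35.9 kcal/mol reaction energy in electronic energy between the separate, relaxed molecules of the two sides at ωB97M-V/def2-TZVP//B3LYP-D3(BJ)/def2-SVP in the gas phase.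

What remains is the question of where along the path the saddle point stands. A word on terms: by bond order is meant the Wiberg bond order in the IAO basis, by charge the IAO charge, at B3LYP-D3(BJ)/def2-SVP. Bond by bond, O1-C5 has covered 52% of the way to its product bond order at the transition state, whereas C4-C9 has covered 24% of the way to its product bond order. Over the pair, the two forming and breaking bonds have made 38% of their change in bond order on average. Regarding the position, the blind forecast that the transition state would be central does not hold: the saddle point is early.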